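`C[N+:9](=[CH2:6])[N-:1]C(=O)C(F)(F)F.CNC(=O)[CH:2]=[CH2:4]>>CNC(=O)[C@H:2]1[CH2:6][N:9](C)[N:1](C(=O)C(F)(F)F)[CH2:4]1`

`C[N+:9](=[CH2:6])[N-:1]C(=O)C(F)(F)F.COC[CH:2]=[CH2:4]>>COC[C@@H:2]1[CH2:6][N:9](C)[N:1](C(=O)C(F)(F)F)[CH2:4]1`

Each of the two reactions drawn here, read from left to right, is a 1,3-dipolar cycloaddition of an azomethine imine to an alkene.

The single change between the two structures lies on C2 of the alkene: the methylcarbamoyl member carries a methylcarbamoyl group there, the methoxymethyl member a methoxymethyl group. In the methylcarbamoyl member, the atom bonded to C2 is a carbonyl carbon, which also bears the nitrogen of a secondary amide with its methyl group. In the methoxymethyl member, the atom bonded to C2 is a methylene carbon, which bears the oxygen of a methyl ether. In both alkenes, C2 also carries one hydrogen and C4 is a terminal methylene carbon. The other reactant is identical in both members. In this azomethine imine, N9 bears a methyl group and a formal positive charge and is double-bonded to the methylene carbon C6, while N1, bonded to N9, bears a formal negative charge and a trifluoroacetyl group. Two bonds form in each reaction, C6-C2 and N1-C4. C6-N9 drops to a single bond, and so does C2-C4. C2, the atom that carries the changed group, is itself one end of the new C6-C2 bond. Each product is a saturated five-membered ring holding two adjacent nitrogen atoms. Its atoms run C2, C6, N9, N1, C4 and close back on C2. N9 retains its methyl group and N1 its trifluoroacetyl group, and C2, bearing the methylcarbamoyl or methoxymethyl group, is a stereocentre.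

Both members' barriers are counted from the separated molecules; electronic energy and the gas phase apply to every barrier here; each structure is the one optimised at B3LYP-D3(BJ)/def2-SVP, whatever the level of its energy; a gap is called only where it is larger than 1.0 kcal/mol. At M06-2X/def2-TZVP, the methylcarbamoyl member has a barrier of 6.4 kcal/mol and the methoxymethyl member one of 9.3 kcal/mol; the methylcarbamoyl member's is the lower by 2.9 kcal/mol. The methylcarbamoyl member's barrier stands at 5.9 kcal/mol and the methoxymethyl member's at 8.8 kcal/mol at ωB97M-V/def2-TZVP; between the two lies a gap of 2.9 kcal/mol, the methylcarbamoyl member being the lower. Between M06-2X/def2-TZVP and ωB97M-V/def2-TZVP the two barriers move by -0.5 kcal/mol (the methylcarbamoyl member) and -0.5 kcal/mol (the methoxymethyl member): taken as the methoxymethyl member's barrier less the methylcarbamoyl member's, the gap is +2.9 kcal/mol before the change and after, the same to the tenth. Over 242 counted pairs, made of 267 reactions of this class, the median size of a barrier's move is 0.7 kcal/mol, that of a gap's move 0.2 kcal/mol; 0.4 kcal/mol or less is the move of eight gaps in ten; of the 189 pairs whose gap is called at M06-2X/def2-TZVP, the order at ωB97M-V/def2-TZVP is the same in 182, the reverse in none and too close to call in 7; this pair is one of those counted. Turning to a further pair of the class, take the gap at M06-2X/def2-TZVP as the estimate of the gap at ωB97M-V/def2-TZVP, usually to within 0.4 kcal/mol; a barrier by itself moves by 0.7 kcal/mol in the median, at least twice as far as a gap (0.2 kcal/mol); these numbers leave aside how near either level comes to the truth. This pair's own move of the gap, 0.0 kcal/mol, lies within the 0.4 kcal/mol that covers eight cases of ten; the order of the two holds, with the methylcarbamoyl member the lower at M06-2X/def2-TZVP as at ωB97M-V/def2-TZVP.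

How often such an estimate holds was counted on some computed cases of the class; for further cases it may hold less often.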